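The reactant `[H]/[N:8]=[C:5](\N)[C:2]1(O)N[C:3]1(C)[OH:1]` is a three-membered ring built from C2, C3 and an unlabelled nitrogen atom. C3 carries a methyl group and the hydroxyl group made of O1 and H1. C2 carries a second hydroxyl group and the amidine carbon C5, which bears an amino group and the imine nitrogen N8. In the product `C[C:3](N[C:2](O)=[C:5](N)[NH2:8])=[O:1]` the small ring is gone. The ring nitrogen still links C2 and C3, C3 has become the carbonyl carbon of an acetamide unit, and C5 now bears two amino groups.

Reading one structure against the other gives the list of changes. O1-H1 breaks and N8-H1 forms, so the hydroxyl hydrogen on C3 ends on the imine nitrogen. C2-C3 breaks, which opens the small ring. C3-O1 rises to a double bond, C2-C5 rises to a double bond, and C5-N8 drops to a single bond. At the saddle point the reacting atoms H1, O1, C3, C2, C5 and N8 form a ring of six atoms.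

Two questions remain open that the drawings cannot settle. How high is the barrier of this step, and how does the number move when the level of theory is changed while the structures are kept?

A convention comes before any energy: barriers are counted from the minimum at the reactant end of the path; unless something else is named they are given in electronic energy, in the gas phase, at B3LYP-D3(BJ)/def2-SVP. On the geometry's own level the calculation gives a barrier in electronic energy above the minimum at the reactant end of the path at B3LYP-D3(BJ)/def2-SVP in the gas phase that comes to 10.9 kcal/mol, along with a reaction energy of -15.2 kcal/mol in electronic energy between the minima at the two ends of the path at B3LYP-D3(BJ)/def2-SVP in the gas phase.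

The nearest relative of that level leaves out the dispersion term, and here the calculation gives a barrier in electronic energy above the minimum at the reactant end of the path at B3LYP/def2-SVP//B3LYP-D3(BJ)/def2-SVP in the gas phase that comes to 10.8 kcal/mol. As for the contribution of the term itself, at B3LYP-D3(BJ)/def2-SVP, in electronic energy, the D3(BJ) dispersion term moves the barrier, counted from the minimum at the reactant end of the path, by 0.1 kcal/mol, which counts as about the same.

Next comes a single point for which the calculation gives a barrier in electronic energy above the minimum at the reactant end of the path at M06-2X/def2-TZVP//B3LYP-D3(BJ)/def2-SVP in the gas phase that comes to 14.0 kcal/mol. Set against the geometry's own level, in electronic energy in the gas phase, the change from B3LYP-D3(BJ)/def2-SVP to M06-2X/def2-TZVP//B3LYP-D3(BJ)/def2-SVP raises the barrier, counted from the minimum at the reactant end of the path, by 3.1 kcal/mol. The same single points yield a reaction energy of -12.4 kcal/mol in electronic energy between the minima at the two ends of the path at M06-2X/def2-TZVP//B3LYP-D3(BJ)/def2-SVP in the gas phase.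

For the remaining level the calculation gives a barrier in electronic energy above the minimum at the reactant end of the path at ωB97M-V/def2-TZVP//B3LYP-D3(BJ)/def2-SVP in the gas phase that comes to 14.3 kcal/mol, and with it a reaction energy of -13.2 kcal/mol in electronic energy between the minima at the two ends of the path at ωB97M-V/def2-TZVP//B3LYP-D3(BJ)/def2-SVP in the gas phase. Against the starting level, in electronic energy in the gas phase, the change from B3LYP-D3(BJ)/def2-SVP to ωB97M-V/def2-TZVP//B3LYP-D3(BJ)/def2-SVP raises the barrier, counted from the minimum at the reactant end of the path, by 3.4 kcal/mol.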